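How high is the barrier of the step `N#C[C:7](=[CH2:3])[CH-:8][N+:1]#[C:2]c1cccc(C(F)(F)F)c1>>N#C[C:7]1=[CH:8][N:1]=[C:2](c2cccc(C(F)(F)F)c2)[CH2:3]1`, and which numbers can be quoted for it?

On the left, C8 carries one hydrogen and the formal negative charge, and it is bonded to N1, which carries the formal positive charge. C8 is also bonded to C7. C7 bears the cyano group and is doubly bonded to C3, a methylene end. N1 is triply bonded to C2, and C2 bears a benzene ring with a trifluoromethyl group in the meta position. The chain from C3 through C7, C8 and N1 to C2 runs over five atoms, so its two ends can meet. C2-C3 is the new bond. C7-C3 drops to a single bond, and C8-C7 rises to a double bond. C2-N1 is drawn triple on the left and double on the right. The product holds a five-membered ring and shows no formal charges. The cyano group stays on C7, and the substituted benzene ring stays on C2.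

The step drawn here, read from left to right, is a 1,5-electrocyclisation of a C-vinyl nitrile ylide.

How high does the path climb to its saddle point? From which point is that climb counted? What becomes of the number when the geometries stay and the energy is taken at other levels? And where does the step lead?

What follows is electronic energy at ωB97M-V/def2-TZVP on geometries from B3LYP-D3(BJ)/def2-SVP in the gas phase, with each barrier counted from the reactant at its lowest located minimum, wherever nothing else is named. The calculation arrives at a barrier that comes to 8.8 kcal/mol in electronic energy above the reactant at its lowest located minimum at ωB97M-V/def2-TZVP//B3LYP-D3(BJ)/def2-SVP in the gas phase.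

Only one molecule reacts, so separated partners play no part here. The count can start at the reactant's lowest minimum, as above, or at the point where the path itself begins. The second choice gives a barrier that comes to 8.8 kcal/mol in electronic energy above the minimum at the reactant end of the path at ωB97M-V/def2-TZVP//B3LYP-D3(BJ)/def2-SVP in the gas phase.

Now the level of theory changes while the structures stay. With the saddle point and the minima on both sides kept as optimised at B3LYP-D3(BJ)/def2-SVP, the barrier in electronic energy above the reactant at its lowest located minimum in the gas phase comes to 10.8 kcal/mol at B3LYP-D3(BJ)/def2-SVP, 11.0 kcal/mol at B3LYP/6-31G(d), 10.2 kcal/mol at B3LYP-D3(BJ)/def2-TZVP, 11.0 kcal/mol at ωB97X-D/def2-SVP and 8.8 kcal/mol at ωB97M-V/def2-TZVP.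

Each of three levels can be set directly against the level of the geometries. In electronic energy in the gas phase, the change from B3LYP-D3(BJ)/def2-SVP to B3LYP/6-31G(d)//B3LYP-D3(BJ)/def2-SVP moves the barrier, counted from the reactant at its lowest located minimum, by 0.2 kcal/mol: the two values count as about the same. Next, in electronic energy in the gas phase, the change from B3LYP-D3(BJ)/def2-SVP to B3LYP-D3(BJ)/def2-TZVP//B3LYP-D3(BJ)/def2-SVP moves the barrier, counted from the reactant at its lowest located minimum, by 0.6 kcal/mol: the two values count as about the same. In the third comparison, in electronic energy in the gas phase, the change from B3LYP-D3(BJ)/def2-SVP to ωB97X-D/def2-SVP//B3LYP-D3(BJ)/def2-SVP moves the barrier, counted from the reactant at its lowest located minimum, by 0.2 kcal/mol: the two values count as about the same.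

Where does the step lead? The path closes with a reaction energy that comes to -46.8 kcal/mol in electronic energy between the minima at the two ends of the path at B3LYP-D3(BJ)/def2-SVP in the gas phase. The calculation also has a reaction energy that comes to -53.8 kcal/mol in electronic energy between the minima at the two ends of the path at ωB97M-V/def2-TZVP//B3LYP-D3(BJ)/def2-SVP in the gas phase.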